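The forecaster thought at once of methane leaving an oxetane in a single move. I start where it started, with the reactant `[CH3:1][C@H:6]1[O:2][CH2:7][C@H]1O`. A four-membered ring holds O2 between C6 and C7. C6 carries the methyl carbon C1. C7 carries H7. The remaining ring carbon bears the hydroxyl group.

What must happen? C1-C6 breaks. C7-H7 breaks. C1-H7 forms. Methane departs, and the ring that stays behind is drawn as `OC1[CH:7]=[O+:2][CH-:6]1`, with a negative formal charge on C6 and a positive one on O2. The reacting atoms C1, C6, O2, C7 and H7 make up a ring of five atoms.

Now the forecast. The forecaster reasoned that the methyl group would have to swing across the ring oxygen to reach its hydrogen. It reasoned that the charge-separated ring product should lie high above the reactant. The forecaster argued that the methyl group should be a poor leaving group and a poor acceptor for hydrogen. It thought that nothing in the molecule would ease the reshuffling of electrons, and it expected the four-membered ring to remain closed in the product. The forecaster concluded that the barrier should be very high. The forecaster inferred that such a costly step should have a late transition state. It expected the bond from the methyl carbon to the ring to be stretched a long way there. It expected the new bond to hydrogen to be already on its way, with the hydrogen roughly midway between its two carbons.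

I commit to that picture and go to the geometry. I begin at the two bonds that must go. The calculation gives C1-C6 measuring 1.51 Å at the reactant end of the path and C7-H7 measuring 1.11 Å. At the saddle point it gives lengths of 1.39 Å for C1-H7 and 2.55 Å for C1-C6 and 1.39 Å for C7-H7 at the transition state. For methane once made, it gives C1-H7 measuring 1.10 Å at the product end of the path.

Next the electrons. A note on terms: by bond order is meant the Wiberg bond order in the IAO basis, by charge the IAO charge, at B3LYP-D3(BJ)/def2-SVP. The calculation gives a C1-H7 bond order of 0.49 at the transition state and a C7-H7 bond order of 0.46. For the hydrogen in transit, at the transition state, C7-H7 and C1-H7 are about equally far along. For the carbon-carbon bond, the bond order of C1-C6 at the transition state, 0.31, is smaller than that of C7-H7, 0.46. The ring oxygen takes part as well, and the calculation gives a C6-O2 bond order of 1.25 at the transition state. How far along is the whole set? By the calculation, on average the three forming and breaking bonds stand at 58% of their change in bond order. As for the course of the step, the path runs in one stage.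

Where does the charge go? On the methyl carbon the calculation finds C1 with a charge of -0.39 e at the reactant end of the path and then C1 with a charge of -0.60 e at the transition state.

Now the energy. The convention comes before it: unless something else is named, an energy here is an electronic energy at M06-2X/def2-TZVP on geometries from B3LYP-D3(BJ)/def2-SVP in the gas phase, and a barrier is counted from the minimum at the reactant end of the path. The calculation gives a barrier of 100.9 kcal/mol in electronic energy above the minimum at the reactant end of the path at M06-2X/def2-TZVP//B3LYP-D3(BJ)/def2-SVP in the gas phase. For the step as a whole it gives a reaction energy of 83.3 kcal/mol in electronic energy between the minima at the two ends of the path at M06-2X/def2-TZVP//B3LYP-D3(BJ)/def2-SVP in the gas phase.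

I go through the guesses one by one. On the height: the blind forecast of 102.0 kcal/mol for the barrier in electronic energy above the minimum at the reactant end of the path at M06-2X/def2-TZVP//B3LYP-D3(BJ)/def2-SVP in the gas phase came out 1.1 kcal/mol too high, which counts as a hit. On the new bond to hydrogen: the blind forecast of 1.38 Å for C1-H7 at the transition state came out 0.01 Å too short, which counts as a hit. On the departing methyl group: the forecast of 2.30 Å for C1-C6 came out 0.25 Å too short. On the place of the saddle point along the path: the blind forecast that the transition state would be late does not hold: the transition state is central.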